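Start with the bonds that have to be made and broken, all of them on the labelled drawing: `CN(C[CH:7](N)[OH:1])[C:8](O)=[O:3]>>CN(C[C:7](N)=[O:1])[CH:8](O)[OH:3]`. The steps classed with this one are steps that start from one molecule, taken from two public data sets and computed anew; they share one pattern of bonds with it: a carbon-hydrogen bond forms, a hydrogen-oxygen bond forms, a carbon-hydrogen bond breaks, a hydrogen-oxygen bond breaks, a carbon-oxygen single bond becomes a double bond and a carbon-oxygen double bond becomes a single bond. The sorting looks at the changing bonds and at which of them share an atom, at nothing beyond in the molecule; the members hold up to 10 non-hydrogen atoms.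

C8-H7 and O3-H1 are the two bonds to make; C7-H7 and O1-H1 are the two to break. The reactant `CN(C[CH:7](N)[OH:1])[C:8](=[O:3])O` is one open-chain molecule built on a tertiary nitrogen, which carries a methyl group, a methylene group and C8. The methylene group links that nitrogen to C7, so C7 and C8 are separated by two atoms in the chain and share no bond. C7 carries an amino group, H7 and O1, and O1 carries H1. C8 carries a hydroxyl group besides its double bond to O3. Neither structure has a ring as drawn, and neither carries a formal charge. H7 goes from carbon to carbon and H1 goes from oxygen to oxygen, both from the C7 end to the C8 end. C7-O1 rises to a double bond and C8-O3 drops to a single bond. At the saddle point the reacting atoms C7, H7, C8, O3, H1 and O1 form a ring of six atoms. In the product `CN(C[C:7](N)=[O:1])[CH:8](O)[OH:3]`, C7 is a carbonyl carbon bearing the amino group, and C8 bears the former H7 and two hydroxyl groups.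

Gas phase, electronic energies, barriers from the minimum at the reactant end of the path; the geometries come from B3LYP-D3(BJ)/def2-SVP. This step's barrier is 55.9 kcal/mol at B3LYP/def2-SVP and 54.9 kcal/mol at B3LYP-D3(BJ)/def2-SVP: it moves by -1.0 kcal/mol. The class's own record, 80 steps computed alike: a median move of -0.5 kcal/mol, eight of ten from -1.2 kcal/mol to +0.1 kcal/mol: this step lies inside that span. In the median the class hardly moves, by -0.5 kcal/mol: what matters is the allowance; take the barrier at B3LYP/def2-SVP of a next step computed alike and add the median of its class; the barrier at B3LYP-D3(BJ)/def2-SVP should lie within 0.7 kcal/mol of that: in the class itself that held for eight of ten or more of the steps. This step's own barriers, 55.9 kcal/mol at B3LYP/def2-SVP and 54.9 kcal/mol at B3LYP-D3(BJ)/def2-SVP, differ by 1.0 kcal/mol; the class's median added gives a sum of 55.4 kcal/mol, 0.5 kcal/mol away: within the allowance. The 80 steps counted include this step.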